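Student: I have one saddle point, optimised at one level; how far does its barrier differ when other levels are applied to the same structures?

Tutor: Start with the molecules and leave the energies aside for a moment. The reaction as drawn is `C/[N+:8]([O-:6])=[CH:2]/c1cccs1.C[C:1]#[C:5]C=O>>C[N:8]1[O:6][C:1](C)=[C:5](C=O)[C@@H:2]1c1cccs1`. In the molecule with the thiophene ring, N8 carries a methyl group and the formal positive charge, and O6, bonded to N8, carries the formal negative charge. C2 is doubly bonded to N8 and carries a hydrogen and the thiophene ring, attached through the ring carbon next to sulfur. In the other molecule, C1 and C5 are the two ends of a triple bond: C1 carries a methyl group and C5 carries a formyl group.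

Two bonds form, C2-C5 and O6-C1. In the product, C5-C1 is a double bond, and C2-N8 and N8-O6 are single bonds. The product ring holds N8, O6, C1, C5 and C2, five atoms as drawn. As drawn, from left to right, this step is a 1,3-dipolar cycloaddition of a nitrone to an alkyne.

At the saddle point the reacting atoms form a ring of five atoms. That saddle point and the minima on both sides were optimised at B3LYP-D3(BJ)/def2-SVP in the gas phase. Every other level here is a single point on those structures. So the open questions are these. How far does each other level stand from the barrier at the geometry's own level? How high is the barrier at each level? What reaction energy does each level give?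

One convention comes ahead of the numbers: unless something else is named, an energy here is an electronic energy at B3LYP-D3(BJ)/def2-SVP in the gas phase and a barrier is counted from the complex of the two partners.

Take the shifts one level at a time. For the opening single point, with B3LYP-D3(BJ)/def2-SVP as the reference, B3LYP/6-31G(d)//B3LYP-D3(BJ)/def2-SVP moves the barrier, counted from the complex of the two partners, by no more than 0.7 kcal/mol, in electronic energy in the gas phase: the two values count as about the same. Next in line, with B3LYP-D3(BJ)/def2-SVP as the reference, B3LYP-D3(BJ)/def2-TZVP//B3LYP-D3(BJ)/def2-SVP gives a barrier, counted from the complex of the two partners, that is 1.1 kcal/mol higher, in electronic energy in the gas phase. For the remaining level, with B3LYP-D3(BJ)/def2-SVP as the reference, ωB97X-D/def2-TZVP//B3LYP-D3(BJ)/def2-SVP gives a barrier, counted from the complex of the two partners, that is 2.5 kcal/mol higher, in electronic energy in the gas phase.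

How high, then, is the climb to the saddle point where C2-C5 and O6-C1 are forming? Starting from the geometry's own level and keeping that order, one set of structures, the saddle point and the minima on both sides as optimised at B3LYP-D3(BJ)/def2-SVP, gives a barrier in electronic energy above the complex of the two partners in the gas phase of 20.7 kcal/mol at B3LYP-D3(BJ)/def2-SVP, 21.4 kcal/mol at B3LYP/6-31G(d), 21.8 kcal/mol at B3LYP-D3(BJ)/def2-TZVP and 23.2 kcal/mol at ωB97X-D/def2-TZVP.

Now the other side of the saddle point. The path ends at the ring drawn on the right, with both new bonds in place. How much energy separates that minimum from the one at the start? The calculation gives a reaction energy of -36.8 kcal/mol in electronic energy between the minima at the two ends of the path at B3LYP-D3(BJ)/def2-SVP in the gas phase. Next stands a reaction energy of -37.3 kcal/mol in electronic energy between the minima at the two ends of the path at B3LYP/6-31G(d)//B3LYP-D3(BJ)/def2-SVP in the gas phase. Then comes a reaction energy of -32.7 kcal/mol in electronic energy between the minima at the two ends of the path at B3LYP-D3(BJ)/def2-TZVP//B3LYP-D3(BJ)/def2-SVP in the gas phase. The last of the four is a reaction energy of -40.6 kcal/mol in electronic energy between the minima at the two ends of the path at ωB97X-D/def2-TZVP//B3LYP-D3(BJ)/def2-SVP in the gas phase.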